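`C[C:9](=[O:7])[O:1][CH2:2][CH2:5]CCl>>C[C:9]([OH:7])=[O:1].ClC[CH:5]=[CH2:2]`

`C[C:9](=[O:7])[O:1][CH2:2][CH2:5]C(F)(F)F>>C[C:9]([OH:7])=[O:1].FC(F)(F)[CH:5]=[CH2:2]`

The two reactions drawn here belong to one class: read from left to right, each is an ester pyrolysis (syn elimination of an acid from a carboxylic or carbonic ester).

Common to the 3-chloropropyl member and the 3,3,3-trifluoropropyl member is an acetate ester: the carbonyl carbon C9 carries a methyl group, the carbonyl oxygen O7 and the ester oxygen O1. O1 is bonded to the methylene carbon C2, and C2 to C5, which carries the transferred hydrogen H5. The two reactants are 3-chloropropyl acetate and 3,3,3-trifluoropropyl acetate. In both reactions the new bond H5-O7 forms, while H5-C5 breaks and C2-O1 breaks. C5-C2 rises to a double bond, O1-C9 rises to a double bond, and C9-O7 drops to a single bond. At the transition state the reacting atoms form a ring of six atoms: C9, O7, H5, C5, C2 and O1. The one group that is changed sits directly on C5, an atom that loses its bond to H5. It is a chloromethyl group in the 3-chloropropyl member and a trifluoromethyl group in the 3,3,3-trifluoropropyl member. Each reaction gives acetic acid, in which O7 bears the former H5. The second product is allyl chloride from the 3-chloropropyl member and, from the 3,3,3-trifluoropropyl member, the terminal alkene with the trifluoromethyl group on C5.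

Every barrier below is computed at B3LYP-D3(BJ)/def2-SVP in the gas phase; either member's barrier starts from the reactant at its lowest located minimum; no structure is optimised anew for the other kind of energy: geometries and harmonic frequencies are those of B3LYP-D3(BJ)/def2-SVP; two barriers that lie 1.0 kcal/mol or less apart count as too close to call; 298.15 K and 1 atm, ideal gas, are the conditions of the free energies.

In electronic energy the calculation gives 48.5 kcal/mol for the 3-chloropropyl member and 46.7 kcal/mol for the 3,3,3-trifluoropropyl member; the 3,3,3-trifluoropropyl member's is the lower by 1.8 kcal/mol.

For the 3-chloropropyl member the barrier in free energy is 43.1 kcal/mol, for the 3,3,3-trifluoropropyl member it is 41.4 kcal/mol; between the two lies a gap of 1.7 kcal/mol, the 3,3,3-trifluoropropyl member being the lower.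

The 3-chloropropyl member's barrier moves by -5.4 kcal/mol from electronic energy to free energy, the 3,3,3-trifluoropropyl member's by -5.3 kcal/mol; with its sign, as the 3,3,3-trifluoropropyl member's barrier less the 3-chloropropyl member's, the gap reads -1.8 kcal/mol and then -1.7 kcal/mol: a move of 0.1 kcal/mol.

Over 204 counted pairs, made of 220 reactions of this class, the sizes of the moves have these medians: 4.7 kcal/mol for a barrier, 0.5 kcal/mol for a gap; for eight of ten gaps the move is 1.2 kcal/mol or less; of the 146 pairs with a called gap in electronic energy the order is the same in free energy for 135, the other way round for none and too close to call for 11; this pair is one of those counted.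

Turning to a further pair of the class, the gap in free energy is estimated as the gap in electronic energy, plus or minus 1.2 kcal/mol in eight cases of ten; against a gap's 0.5 kcal/mol, a barrier's own median move is 4.7 kcal/mol: twice as much or more; none of these numbers says how accurate the harmonic treatment is.

This pair's own move of the gap, 0.1 kcal/mol, lies within the 1.2 kcal/mol that covers eight cases of ten; and the order stands: the lower barrier is the 3,3,3-trifluoropropyl member's in electronic energy and in free energy.

How often such an estimate holds was counted on some computed cases of the class; for further cases it may hold less often.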